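Start with the groups on the reacting atoms in this step: `C=C/[CH:9]=[CH:5]\[CH:2]=[CH:3]/[CH2:6]CCC>>C=C[CH2:9]/[CH:5]=[CH:2]\[CH:3]=[CH:6]\CCC`. C6 carries the propyl chain and the hydrogen H6. C9 carries the vinyl group. Between these two carbons run C3, C2 and C5, and in the reactant the double bonds are C3-C2 and C5-C9.

What has to change? The H6-C6 bond breaks and the H6-C9 bond forms. C6-C3 rises to a double bond, C2-C5 rises to a double bond, C3-C2 drops to a single bond and C5-C9 drops to a single bond.

The step drawn here, read from left to right, is a [1,5]-sigmatropic hydrogen shift.

How high would you put the barrier from the structures alone? The forecaster reasoned that the chain would have to fold into a U shape. It reasoned that the hydrogen would have to cross between two carbons with no bond between them. The propyl group should make the breaking bond secondary and should loosen it a little. The vinyl group on C9 would stabilize the reactant through extended conjugation and would work against the step. And the reaction energy? The forecaster reasoned that the reactant would have a conjugated triene. It expected the product to keep only a conjugated diene with the vinyl group cut off at C9. That lost conjugation should leave the product above the reactant.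

For everything that comes now, unless the sentence names something else, read every energy as electronic energy at ωB97M-V/def2-TZVP on geometries from B3LYP-D3(BJ)/def2-SVP in the gas phase and every barrier as measured from the reactant at its lowest located minimum.

How high is the saddle point? The calculation finds a barrier of 42.0 kcal/mol in electronic energy above the reactant at its lowest located minimum at ωB97M-V/def2-TZVP//B3LYP-D3(BJ)/def2-SVP in the gas phase. The blind forecast of 34.0 kcal/mol for the barrier in electronic energy above the reactant at its lowest located minimum at ωB97M-V/def2-TZVP//B3LYP-D3(BJ)/def2-SVP in the gas phase lies 8.0 kcal/mol under the calculated value.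

What does zero-point energy do to the climb? Here you get a barrier of 38.5 kcal/mol in electronic energy with zero-point energy above the reactant at its lowest located minimum at ωB97M-V/def2-TZVP//B3LYP-D3(BJ)/def2-SVP in the gas phase.

The enthalpy of activation is the heat content of the saddle point minus that of the reactant, with the zero-point and thermal energy of the molecule counted in. For this step you have a barrier of 37.9 kcal/mol in enthalpy above the reactant at its lowest located minimum at ωB97M-V/def2-TZVP//B3LYP-D3(BJ)/def2-SVP in the gas phase.

Free energy is next, and the harmonic treatment gives a barrier of 40.0 kcal/mol in free energy (harmonic, 1 atm) above the reactant at its lowest located minimum at ωB97M-V/def2-TZVP//B3LYP-D3(BJ)/def2-SVP in the gas phase. With the low modes treated after Grimme, you arrive at a barrier of 39.4 kcal/mol in free energy (low modes after Grimme, 1 atm) above the reactant at its lowest located minimum at ωB97M-V/def2-TZVP//B3LYP-D3(BJ)/def2-SVP in the gas phase.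

And the standard state? Take the harmonic treatment again and you find a barrier of 40.0 kcal/mol in free energy (harmonic, 1 M) above the reactant at its lowest located minimum at ωB97M-V/def2-TZVP//B3LYP-D3(BJ)/def2-SVP in the gas phase. The Grimme treatment then leaves you with a barrier of 39.4 kcal/mol in free energy (low modes after Grimme, 1 M) above the reactant at its lowest located minimum at ωB97M-V/def2-TZVP//B3LYP-D3(BJ)/def2-SVP in the gas phase.

Where does the step lead? The path shows a -2.4 kcal/mol reaction energy in electronic energy between the minima at the two ends of the path at ωB97M-V/def2-TZVP//B3LYP-D3(BJ)/def2-SVP in the gas phase. The same path has a -0.5 kcal/mol reaction energy in electronic energy between the minima at the two ends of the path at B3LYP-D3(BJ)/def2-SVP in the gas phase. The reaction has a 2.6 kcal/mol reaction energy in electronic energy between the reactant and the product, each at its lowest located minimum at ωB97M-V/def2-TZVP//B3LYP-D3(BJ)/def2-SVP in the gas phase. The blind forecast of 4.0 kcal/mol for the reaction energy in electronic energy between the reactant and the product, each at its lowest located minimum at ωB97M-V/def2-TZVP//B3LYP-D3(BJ)/def2-SVP in the gas phase lies 1.4 kcal/mol over the calculated value and counts as a hit.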